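Notes to self: one saddle point, read at several levels.

What is drawn: `Fc1ccccc1[C:2]#[N+:7][S-:5].C1CC1[C:1]#[CH:3]>>Fc1ccccc1-[c:2]1[n:7][s:5][c:1](C2CC2)[cH:3]1`. On the left, C2 carries a fluorophenyl ring, with the fluorine on the ring carbon next to the point of attachment. C2 is triply bonded to N7, which bears the formal plus charge, and N7 is joined to S5, which bears the formal minus charge. That makes C2 and S5 the two ends of a three-atom chain. In the other molecule, C1 and C3 share a triple bond; C1 bears a cyclopropyl group and C3 bears a hydrogen. Two bonds form: C2-C3 and S5-C1. So the carbon with the fluorophenyl ring meets the carbon with the hydrogen, and the sulfur meets the carbon with the cyclopropyl group. In the product, C2, N7, S5, C1 and C3 make up a five-membered ring, with the fluorophenyl ring on C2, the cyclopropyl group on C1 and the hydrogen on C3.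

The step drawn here, read from left to right, is a 1,3-dipolar cycloaddition of a nitrile sulfide to an alkyne.

The saddle point and the minima on both sides were optimised at B3LYP-D3(BJ)/def2-SVP in the gas phase. Every other level in these notes is a single point on those structures. Open for me: how high is the barrier of this step, and how far does its number differ from level to level? And what is the reaction energy at each of these levels?

Energies are given in electronic energy at B3LYP-D3(BJ)/def2-SVP in the gas phase, unless something else is named, and a barrier is counted from the separated molecules.

Shifts come first, each counted from the geometry's own level. Start with the dispersion term. At B3LYP-D3(BJ)/def2-SVP, in electronic energy, the D3(BJ) dispersion term lowers the barrier, counted from the separated molecules, by 7.3 kcal/mol. Now keep the functional and swap the basis set. Going from B3LYP-D3(BJ)/def2-SVP to B3LYP-D3(BJ)/6-31G(d)//B3LYP-D3(BJ)/def2-SVP, in electronic energy in the gas phase, moves the barrier, counted from the separated molecules, by 0.4 kcal/mol, which counts as about the same. The other basis set on the same functional comes next. Going from B3LYP-D3(BJ)/def2-SVP to B3LYP-D3(BJ)/def2-TZVP//B3LYP-D3(BJ)/def2-SVP, in electronic energy in the gas phase, raises the barrier, counted from the separated molecules, by 2.2 kcal/mol. Then a change of functional and basis set at once, on the same structures. Going from B3LYP-D3(BJ)/def2-SVP to M06-2X/def2-TZVP//B3LYP-D3(BJ)/def2-SVP, in electronic energy in the gas phase, raises the barrier, counted from the separated molecules, by 5.8 kcal/mol. The last level changes both again. Going from B3LYP-D3(BJ)/def2-SVP to ωB97X-D/6-311+G(d,p)//B3LYP-D3(BJ)/def2-SVP, in electronic energy in the gas phase, raises the barrier, counted from the separated molecules, by 5.5 kcal/mol.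

Now the barriers themselves, in that same order of levels, with the geometry's own level at the head. Keeping the structures of the saddle point and of the minima on both sides as B3LYP-D3(BJ)/def2-SVP gave them, the barrier in electronic energy above the separated molecules in the gas phase is 7.5 kcal/mol at B3LYP-D3(BJ)/def2-SVP, 14.8 kcal/mol at B3LYP/def2-SVP, 7.1 kcal/mol at B3LYP-D3(BJ)/6-31G(d), 9.7 kcal/mol at B3LYP-D3(BJ)/def2-TZVP, 13.4 kcal/mol at M06-2X/def2-TZVP and 13.1 kcal/mol at ωB97X-D/6-311+G(d,p).

That leaves the reaction energy of this step, in the same order. The geometry's own level has a reaction energy of -81.4 kcal/mol in electronic energy between the separate, relaxed molecules of the two sides at B3LYP-D3(BJ)/def2-SVP in the gas phase. Next stands a reaction energy of -73.2 kcal/mol in electronic energy between the separate, relaxed molecules of the two sides at B3LYP/def2-SVP//B3LYP-D3(BJ)/def2-SVP in the gas phase. Then comes a reaction energy of -82.0 kcal/mol in electronic energy between the separate, relaxed molecules of the two sides at B3LYP-D3(BJ)/6-31G(d)//B3LYP-D3(BJ)/def2-SVP in the gas phase. The calculation goes on with a reaction energy of -78.0 kcal/mol in electronic energy between the separate, relaxed molecules of the two sides at B3LYP-D3(BJ)/def2-TZVP//B3LYP-D3(BJ)/def2-SVP in the gas phase. The next level has a reaction energy of -80.9 kcal/mol in electronic energy between the separate, relaxed molecules of the two sides at M06-2X/def2-TZVP//B3LYP-D3(BJ)/def2-SVP in the gas phase. The last level in the order has a reaction energy of -83.2 kcal/mol in electronic energy between the separate, relaxed molecules of the two sides at ωB97X-D/6-311+G(d,p)//B3LYP-D3(BJ)/def2-SVP in the gas phase.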